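Before any energy is quoted, what do the drawn structures say? The first partner, `[CH2:4]=[CH:6][C:5](=[O:8])C(F)(F)F`, carries a trifluoromethyl group on the carbonyl carbon C5, which is double-bonded to O8 and joined through C6 to the methylene end C4. The second partner, `[CH2:1]=[CH:9]OCC`, carries an ethoxy group on C9, and C1 is its plain methylene end. In the product `CCO[C@H:9]1[CH2:4][CH:6]=[C:5](C(F)(F)F)[O:8][CH2:1]1` the C4-C9 bond forms and the O8-C1 bond forms. C4-C6 drops to a single bond, C9-C1 drops to a single bond, C5-O8 drops to a single bond, and C6-C5 rises to a double bond. The reacting atoms form a ring of six at the transition state, and the approach is endo.

How high should the climb be? The forecaster reasoned that the trifluoromethyl group lowers the empty orbital of the ketone partner, and that the ethoxy group raises the filled orbital of the ether partner. It reasoned that so good an orbital match should make the step fairly easy. For the reaction energy the forecaster argued that energy should be released, but that giving up a strong carbonyl pi bond should limit the release.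

A barrier needs a convention, and here it is: what follows is electronic energy at ωB97M-V/def2-TZVP on geometries from B3LYP-D3(BJ)/def2-SVP in the gas phase wherever nothing else is named, with each barrier counted from the separated molecules. For this saddle point the calculation finds a barrier in electronic energy above the separated molecules at ωB97M-V/def2-TZVP//B3LYP-D3(BJ)/def2-SVP in the gas phase that comes to 25.8 kcal/mol. On the height of the climb, the blind forecast of 15.0 kcal/mol for the barrier in electronic energy above the separated molecules at ωB97M-V/def2-TZVP//B3LYP-D3(BJ)/def2-SVP in the gas phase lies 10.8 kcal/mol under the calculated value. The two sides of the equation are joined by a -30.1 kcal/mol reaction energy in electronic energy between the separate, relaxed molecules of the two sides at ωB97M-V/def2-TZVP//B3LYP-D3(BJ)/def2-SVP in the gas phase. The blind forecast of -21.0 kcal/mol for the reaction energy in electronic energy between the separate, relaxed molecules of the two sides at ωB97M-V/def2-TZVP//B3LYP-D3(BJ)/def2-SVP in the gas phase lies 9.1 kcal/mol over the calculated value.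

Which kind of energy is meant? With vibrations in their ground state, going from electronic energy to electronic energy with zero-point energy at B3LYP-D3(BJ)/def2-SVP in the gas phase raises the barrier, counted from the separated molecules, by 1.6 kcal/mol. One kind further on, going from electronic energy to enthalpy at B3LYP-D3(BJ)/def2-SVP in the gas phase moves the barrier, counted from the separated molecules, by 0.7 kcal/mol, which counts as about the same. The next kind is the free energy, where going from electronic energy to free energy (harmonic, 1 atm) at B3LYP-D3(BJ)/def2-SVP in the gas phase raises the barrier, counted from the separated molecules, by 15.2 kcal/mol. What happens if the low modes are treated after Grimme? Then going from electronic energy to free energy (low modes after Grimme, 1 atm) at B3LYP-D3(BJ)/def2-SVP in the gas phase raises the barrier, counted from the separated molecules, by 15.8 kcal/mol. There remains the standard state: for a dissolved species a free energy refers by convention to a fixed molar concentration of each species and not to a fixed gas pressure. With that reference the same saddle point has a barrier in free energy (harmonic, 1 M) above the separated molecules at ωB97M-V/def2-TZVP//B3LYP-D3(BJ)/def2-SVP in the gas phase that comes to 39.2 kcal/mol.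

From where is the count taken? The two partners can form a complex on the way in, and this zero yields a barrier in electronic energy above the complex of the two partners at ωB97M-V/def2-TZVP//B3LYP-D3(BJ)/def2-SVP in the gas phase that comes to 30.2 kcal/mol. At the level of the geometries, counted from the complex of the two partners the barrier in electronic energy at B3LYP-D3(BJ)/def2-SVP in the gas phase is 7.0 kcal/mol higher than counted from the separated molecules. One caution: in a basis of this size each partner borrows the other's basis functions once the two are close, which lowers the complex and the transition state by a few kcal/mol against the separated molecules (basis-set superposition).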